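Question: how does the three-membered ring of `CC1ON1C(C)C(N)=O` open to `C/C=[N+](/[O-])[C@@H](C)C(N)=O`, where along the path does the transition state lie, and how high is the barrier?

Start with the structures as drawn. The reactant, written with labels as `CC(C(N)=O)[N:3]1[O:2][CH:5]1C`, holds a ring of three atoms: the nitrogen N3, the oxygen O2 and the carbon C5. C5 carries a methyl group and one hydrogen. N3 carries, outside the ring, a carbon that bears a methyl group and a primary amide group. O2 has no substituent beyond its two ring neighbours. In the product, `C[C@@H](C(N)=O)/[N+:3]([O-:2])=[CH:5]\C`, the same substituents sit on the same atoms, but the ring is gone. O2 is now bonded to N3 alone and is drawn with a negative formal charge, and N3 is drawn with a positive formal charge.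

Comparing the two drawings gives the bond changes. C5-O2 breaks. C5-N3 rises to a double bond. The bond between N3 and O2 is drawn single on both sides. No atom leaves or arrives, so the reacting atoms at the transition state are the three ring atoms themselves.

Three questions are open. How far has the ring bond opened when the energy reaches its top? Where on the path is that top? How high is it?

Two conventions are needed for the answers. For the bonds, the bond orders are of Wiberg's kind, in the IAO basis. For the energies, barriers are counted from the minimum at the reactant end of the path; unless something else is named they are given in electronic energy, in the gas phase, at B3LYP-D3(BJ)/def2-SVP.

As to the course of the opening, the path runs in one stage. The quantity to follow along it is the distance between the ring carbon and the ring oxygen, with the bond order that goes with it. The calculation finds that C5-O2 reaches half of its change at 66% of the stretch of the path in which the bonds change.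

Now look at the ring close to the top of the profile. There the calculation finds that at 78% of the stretch of the path in which the bonds change the electronic energy at B3LYP-D3(BJ)/def2-SVP in the gas phase is 29.2 kcal/mol above the minimum at the reactant end of the path, with C5-O2 at 1.92 Å (bond order 0.52).

Where is the top itself? According to the calculation, the transition state lies at 80% of the stretch of the path in which the bonds change. Further, judged by how far the bond changes have come, the transition state is late.

How high is it? For the opening of the ring the calculation gives a barrier of 29.3 kcal/mol in electronic energy above the minimum at the reactant end of the path at B3LYP-D3(BJ)/def2-SVP in the gas phase. On the same geometries, the second method gives a barrier of 32.8 kcal/mol in electronic energy above the minimum at the reactant end of the path at ωB97M-V/def2-TZVP//B3LYP-D3(BJ)/def2-SVP in the gas phase.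

What remains is the side beyond the saddle point, where the thing to look at is again the separation of carbon and oxygen and what is left of their bond. On that side the calculation finds that at 94% of the stretch of the path in which the bonds change the electronic energy at B3LYP-D3(BJ)/def2-SVP in the gas phase is 28.0 kcal/mol above the minimum at the reactant end of the path, with C5-O2 at 1.99 Å (bond order 0.38).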